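A: Start at the reactant end of the path, with the structures. The step as drawn is `CS[C:6](=[S:1])[O:3][CH2:2]/[CH:4]=[CH:9]/c1cccc(F)c1>>CS[C:6]([S:1][C@H:9](c1cccc(F)c1)[CH:4]=[CH2:2])=[O:3]`.

B: Take the left side. What is bonded to what?

A: C6 carries a methylthio group, a double bond to S1 and a single bond to O3. O3 is bonded to the methylene carbon C2, C2 to C4, and C4 is joined by a double bond to C9. The fluorinated benzene ring is bonded to C9.

B: And the right side?

A: S1 is bonded to C9, and O3 has lost C2. C2 is now a terminal methylene carbon, doubly bonded to C4. The methylthio group stays on C6 and the fluorinated ring stays on C9.

B: Which bonds change, as drawn?

A: One new bond forms, S1-C9, and one breaks, O3-C2. C6-O3 rises to a double bond and S1-C6 drops to a single bond. C2-C4 rises to a double bond and C4-C9 drops to a single bond. As drawn, from left to right, this step is a [3,3] rearrangement of an O-allylic thiono compound to the S-allylic thiolo compound, drawn as one step.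

B: Now the path.

A: For the numbers, unless the sentence names something else, read every energy as electronic energy at B3LYP-D3(BJ)/def2-SVP in the gas phase and every barrier as measured from the minimum at the reactant end of the path. Bond orders are Wiberg bond orders in the IAO basis and charges are IAO charges. Take S1-C9 and O3-C2 on the computed path: once 3% of the stretch of the path in which the bonds change lies behind, the electronic energy at B3LYP-D3(BJ)/def2-SVP in the gas phase has come to 14.0 kcal/mol above the minimum at the reactant end of the path; S1-C9 measures 2.88 Å (bond order 0.04), O3-C2 measures 1.55 Å (0.80).

B: Where does the transition state lie?

A: The transition state comes at 34% of the stretch of the path in which the bonds change. The climb to it comes out as a 23.8 kcal/mol barrier at B3LYP-D3(BJ)/def2-SVP in the gas phase, in electronic energy, above the minimum at the reactant end of the path. Right beside it stands a 30.0 kcal/mol barrier at ωB97M-V/def2-TZVP//B3LYP-D3(BJ)/def2-SVP in the gas phase, in electronic energy, above the minimum at the reactant end of the path. The reacting atoms S1, C6, O3, C2, C4 and C9 form a ring of six atoms at the transition state, a boat.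

B: How far have the bond changes come at that point?

A: Judged by how far the bond changes have come at the transition state, 46% on average (under 40% early, over 60% late), the transition state is central; the per cent of the stretch says where it lies on the way, which is another measure.

B: Do the two bonds change together or one after the other?

A: Along the path O3-C2 changes before S1-C9.

B: At what place in the stretch has each bond made half of its change?

A: O3-C2 has made half of its change by 25% of the stretch of the path in which the bonds change, and S1-C9 has made half of its change by 57% of that stretch. The path has a single stage.

B: Past the saddle point, what do S1-C9 and O3-C2 show?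

A: Once 97% of the stretch of the path in which the bonds change lies behind, the electronic energy at B3LYP-D3(BJ)/def2-SVP in the gas phase has come to 9.8 kcal/mol above the minimum at the reactant end of the path; S1-C9 measures 2.01 Å (bond order 0.83), O3-C2 measures 2.70 Å (0.01). The point at 97% of that stretch is not the path's end: its energy stands 13.5 kcal/mol above the minimum at the product end of the path. For the whole step the calculation gives a -3.7 kcal/mol reaction energy at B3LYP-D3(BJ)/def2-SVP in the gas phase, in electronic energy, between the minima at the two ends of the path.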